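`CC(C)/[CH:2]=[S+:3]/[O-:9].C[C:4](C(F)(F)F)=[CH2:7]>>CC(C)[C@@H:2]1[S:3][O:9][CH2:7][C@@:4]1(C)C(F)(F)F`

`CC(C)/[CH:2]=[S+:3]/[O-:9].C[C:4](C1CC1)=[CH2:7]>>CC(C)[C@@H:2]1[S:3][O:9][CH2:7][C@@:4]1(C)C1CC1`

As drawn, from left to right, either reaction is a 1,3-dipolar cycloaddition of a sulfine (a thiocarbonyl oxide) to an alkene.

Same in the trifluoromethyl member and the cyclopropyl member: the sulfine and the reacting skeleton. The sulfine is a chain of three atoms, C2, S3 and O9, with a formal plus charge on S3 and a formal minus charge on O9. C2 is double-bonded to S3 and carries one hydrogen and an isopropyl group. The alkene partner has its double bond between C4 and C7. C7 is a bare methylene end, and C4 holds a methyl group and the one group that differs. Two bonds form in each reaction: C2-C4 and O9-C7. No bond is drawn as breaking. C2-S3 drops to a single bond, and C4-C7 drops to a single bond. Note for later: the changed group is a trifluoromethyl group in the trifluoromethyl member and a cyclopropyl group in the cyclopropyl member, and it sits directly on C4, an atom of the new C2-C4 bond. The products are saturated five-membered rings, with the ring atoms in the order C2, S3, O9, C7, C4 and the formal charges gone. C4 ends up bonded to C2, C7, the methyl group and the changed group.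

Every barrier below is an electronic energy at B3LYP-D3(BJ)/def2-SVP; the geometries come from the gas phase for both media; the two barriers have one kind of zero: the separated molecules; which barrier is the lower is said only for gaps over 1.0 kcal/mol.

In the gas phase the barrier is 8.5 kcal/mol for the trifluoromethyl member and 11.8 kcal/mol for the cyclopropyl member, a gap of 3.3 kcal/mol with the trifluoromethyl member as the lower.

The barriers in a conductor-like polarizable continuum model of acetonitrile are 11.6 kcal/mol for the trifluoromethyl member and 14.1 kcal/mol for the cyclopropyl member: the two lie 2.5 kcal/mol apart, and the trifluoromethyl member has the lower barrier.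

Between the gas phase and the conductor-like model of acetonitrile the two barriers move by +3.1 kcal/mol (the trifluoromethyl member) and +2.3 kcal/mol (the cyclopropyl member); the cyclopropyl member's barrier less the trifluoromethyl member's makes a gap of +3.3 kcal/mol before the change and of +2.5 kcal/mol after, a move of 0.8 kcal/mol.

Over 436 counted pairs, made of 356 reactions of this class, the same change of medium moves a barrier by 2.2 kcal/mol in the median and a pair's gap by 0.7 kcal/mol, sizes without sign; eight of ten gaps move by 1.1 kcal/mol or less; counted over the 297 pairs whose gap is called in the gas phase: the same order in the conductor-like model of acetonitrile in 252, the other order in none, too close to call in 45; this pair is among those counted.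

If a further pair of this class is in question, take the gap in the gas phase as the estimate of the gap in the conductor-like model of acetonitrile, usually to within 1.1 kcal/mol; a barrier by itself moves by 2.2 kcal/mol in the median, at least twice as far as a gap (0.7 kcal/mol); none of these numbers says how accurate the continuum model is.

With 0.8 kcal/mol, the move of this pair's gap lies within the 1.1 kcal/mol that eight of ten keep; the pair's order holds: the trifluoromethyl member has the lower barrier in the gas phase and in the conductor-like model of acetonitrile.

How often such an estimate holds was counted on some computed cases of the class; for further cases it may hold less often.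

The def2-SVP basis is too small for the bonds of oxidised sulfur. Outside that comparison, on the same geometries, the more reliable ωB97M-V/def2-TZVP gives gas-phase barriers of 20.8 kcal/mol for the trifluoromethyl member and 23.5 kcal/mol for the cyclopropyl member.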